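`C[C@@:6]1(c2ccc(C#N)cc2)[CH2:3][C:2](=O)[O:4]1`

Two bonds have to break: C3-C2 and C6-O4. C3-C6 rises to a double bond. O4-C2 rises to a double bond. I check all four against the drawing. The reactant `C[C@@:6]1(c2ccc(C#N)cc2)[CH2:3][C:2](=O)[O:4]1` holds a four-membered ring of C6, C3, C2 and O4. C2 carries the carbonyl oxygen outside the ring. C6 carries a methyl group and a benzene ring with a cyano group. I cut the ring at the two breaking bonds and get two molecules. C6 and C3 end up in the alkene `C=C(C)c1ccc(C#N)cc1`. C2 and O4, with the carbonyl oxygen, end up in carbon dioxide, `O=C=O`.

That settles the structures. Now the energies. The saddle point and the minima on both sides were optimised at B3LYP-D3(BJ)/def2-SVP in the gas phase. Every other level I use is a single point on those geometries. Three questions are open. How high is the barrier at each level? What reaction energy does each level give? How far does each other level lie from the geometry's own level?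

I fix the convention before any number: the level is B3LYP-D3(BJ)/def2-SVP in the gas phase and the energies are given in electronic energy, unless something else is named; a barrier is counted from the reactant at its lowest located minimum.

I begin with the barrier at the geometry's own level, where the calculation gives a barrier of 33.2 kcal/mol in electronic energy above the reactant at its lowest located minimum at B3LYP-D3(BJ)/def2-SVP in the gas phase. Now I keep the functional and take another basis set. That single point comes to a barrier of 32.5 kcal/mol in electronic energy above the reactant at its lowest located minimum at B3LYP-D3(BJ)/6-31G(d)//B3LYP-D3(BJ)/def2-SVP in the gas phase. Next I take a second functional, with two basis sets in turn. The first of them yields a barrier of 39.5 kcal/mol in electronic energy above the reactant at its lowest located minimum at M06-2X/6-311+G(d,p)//B3LYP-D3(BJ)/def2-SVP in the gas phase. The other yields a barrier of 39.7 kcal/mol in electronic energy above the reactant at its lowest located minimum at M06-2X/def2-TZVP//B3LYP-D3(BJ)/def2-SVP in the gas phase. One functional remains, and I write down a barrier of 39.2 kcal/mol in electronic energy above the reactant at its lowest located minimum at ωB97M-V/def2-TZVP//B3LYP-D3(BJ)/def2-SVP in the gas phase.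

Now the two sides of the step, in the same order of levels. I start again from the geometry's own level, with a reaction energy of -9.3 kcal/mol in electronic energy between the separate, relaxed molecules of the two sides at B3LYP-D3(BJ)/def2-SVP in the gas phase. The next single point has a reaction energy of -7.7 kcal/mol in electronic energy between the separate, relaxed molecules of the two sides at B3LYP-D3(BJ)/6-31G(d)//B3LYP-D3(BJ)/def2-SVP in the gas phase. The second functional brings a reaction energy of -8.8 kcal/mol in electronic energy between the separate, relaxed molecules of the two sides at M06-2X/6-311+G(d,p)//B3LYP-D3(BJ)/def2-SVP in the gas phase. With its other basis set I note a reaction energy of -10.0 kcal/mol in electronic energy between the separate, relaxed molecules of the two sides at M06-2X/def2-TZVP//B3LYP-D3(BJ)/def2-SVP in the gas phase. The third functional closes the series with a reaction energy of -7.7 kcal/mol in electronic energy between the separate, relaxed molecules of the two sides at ωB97M-V/def2-TZVP//B3LYP-D3(BJ)/def2-SVP in the gas phase.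

One question is left, the distance of each barrier from the geometry's own level. I take the levels once more in that order. For the basis set step, going from B3LYP-D3(BJ)/def2-SVP to B3LYP-D3(BJ)/6-31G(d)//B3LYP-D3(BJ)/def2-SVP, in electronic energy in the gas phase, moves the barrier, counted from the reactant at its lowest located minimum, by 0.6 kcal/mol, which counts as about the same. I turn to the second functional and its first basis set: going from B3LYP-D3(BJ)/def2-SVP to M06-2X/6-311+G(d,p)//B3LYP-D3(BJ)/def2-SVP, in electronic energy in the gas phase, raises the barrier, counted from the reactant at its lowest located minimum, by 6.3 kcal/mol. With its other basis set, going from B3LYP-D3(BJ)/def2-SVP to M06-2X/def2-TZVP//B3LYP-D3(BJ)/def2-SVP, in electronic energy in the gas phase, raises the barrier, counted from the reactant at its lowest located minimum, by 6.5 kcal/mol. For the third functional, going from B3LYP-D3(BJ)/def2-SVP to ωB97M-V/def2-TZVP//B3LYP-D3(BJ)/def2-SVP, in electronic energy in the gas phase, raises the barrier, counted from the reactant at its lowest located minimum, by 6.0 kcal/mol.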